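`COC[S@:1](=O)[O:2][CH2:5][CH:7]=[CH2:4]>>COC[S@@:1](=O)([CH2:4][CH:7]=[CH2:5])=[O:2]`

`O=[S@@:1](c1ccccc1)[O:2][CH2:5][CH:7]=[CH2:4]>>O=[S@:1](c1ccccc1)([CH2:4][CH:7]=[CH2:5])=[O:2]`

The two reactions drawn here belong to one class: read from left to right, each is a [2,3] rearrangement of an allyl sulfinate to an allyl sulfone.

One thing changes between the two structures: the group on S1, which is methoxymethyl in the methoxymethyl member and a phenyl ring in the phenyl member. The rest of the drawing is shared. Each starting molecule is an allyl sulfinate. S1 carries the varied group, a doubly bonded oxygen that stays as it is, and O2. O2 is bonded to the methylene carbon C5, C5 to C7, and C7 by a double bond to the terminal carbon C4. In both reactions the new bond C4-S1 forms and C5-O2 breaks. C4-C7 drops to a single bond, C7-C5 rises to a double bond, and O2-S1 rises to a double bond. The reacting atoms S1, O2, C5, C7 and C4 form a ring of five atoms at the transition state. The varied group sits directly on S1, an atom that gains a bond. In the methoxymethyl member it is attached through its methylene carbon, with the ether oxygen on the next atom along; in the phenyl member a ring carbon is bonded to S1. Each product is an allyl sulfone: S1 holds two doubly bonded oxygens, the varied group and the allyl chain through C4, and C5 is now the terminal alkene carbon.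

The level B3LYP-D3(BJ)/def2-SVP and the gas phase apply to every barrier here; each structure is optimised at B3LYP-D3(BJ)/def2-SVP, and the harmonic frequencies are computed on it at the same level; which barrier is the lower is said only for gaps over 1.0 kcal/mol; both members' barriers are counted from the reactant at its lowest located minimum; the free energies are for 298.15 K, each molecule taken as an ideal gas at 1 atm.

In electronic energy one finds a barrier of 33.7 kcal/mol for the methoxymethyl member and of 33.5 kcal/mol for the phenyl member: the two lie 0.2 kcal/mol apart, too close to call.

The methoxymethyl member's barrier stands at 33.1 kcal/mol and the phenyl member's at 34.4 kcal/mol in free energy; the methoxymethyl member's is the lower by 1.3 kcal/mol.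

Going from electronic energy to free energy, the barrier of the methoxymethyl member moves by -0.6 kcal/mol, that of the phenyl member by +0.9 kcal/mol; taken as the phenyl member's barrier less the methoxymethyl member's, the gap is -0.2 kcal/mol in electronic energy and +1.3 kcal/mol in free energy, a move of 1.5 kcal/mol.

Taking the counted pairs of the class together, 97 pairs of 65 reactions, the median size of a barrier's move is 0.5 kcal/mol, that of a gap's move 0.7 kcal/mol; 1.4 kcal/mol or less is the move of eight gaps in ten; of the 66 pairs whose gap is called in electronic energy, the order in free energy is the same in 44, the reverse in none and too close to call in 22; the count takes in this pair too.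

When a further pair of the class is taken up, the gap in electronic energy carries over to free energy as it is, within 1.4 kcal/mol in eight cases of ten; a barrier by itself moves by 0.5 kcal/mol in the median, no further than a gap (0.7 kcal/mol); the 1.4 kcal/mol comes from the spread of the gaps' moves and says nothing of the error of the harmonic treatment.

The gap of this pair moves by 1.5 kcal/mol, which lies beyond the 1.4 kcal/mol that covers eight cases of ten; in electronic energy the two are too close to call; in free energy the methoxymethyl member has the lower barrier.

How often such an estimate holds was counted on some computed cases of the class; for further cases it may hold less often.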